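Let me begin with what the forecaster had in hand. It saw the structures and the bonds that change. It knew the level and the medium, and what was being asked. It saw no number of the calculation. So I begin where it began, with the drawing.

The step as drawn: `C/[CH:6]=[CH:3]/[CH:2]=[CH:4]/Cl.CCOC[CH:7]=[O:8]>>CCOC[C@@H:7]1[C@@H:4](Cl)[CH:2]=[CH:3][C@@H:6](C)[O:8]1`.

The step drawn here, read from left to right, is a hetero-Diels-Alder reaction of a diene with a heterodienophile.

Partner A is `C/[CH:6]=[CH:3]/[CH:2]=[CH:4]/Cl`, which bears C2, C3, C4 and C6, and partner B is `CCOC[CH:7]=[O:8]`, which bears C7 and O8.

I read the structures atom by atom. C6 carries the methyl group and C4 carries the chlorine. C6 is double-bonded to C3, and C4 is double-bonded to C2. C2-C3 joins the two double bonds. C7 is the aldehyde carbon, it carries the ethoxymethyl group, and O8 is its oxygen.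

Two bonds form: C4-C7 and C6-O8. C2-C3 rises to a double bond. C4-C2 and C3-C6 each drop to a single bond, and C7-O8 drops to a single bond too. The product ring has six atoms: O8, C7, C4, C2, C3 and C6. That much is certain from the drawing.

Now the forecaster's reasoning, step by step. The forecaster judged the partners poorly matched for a fast thermal addition. It reasoned that the aldehyde had no activation beyond the inductive pull of the nearby alkoxy oxygen. It reasoned that the chlorine would withdraw inductively and that the methyl group would donate mildly. The forecaster expected an entropic penalty to add to the free energy when two molecules became one. The forecaster concluded that all of this would weigh on the barrier.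

Then it turned to the geometry. The forecaster argued that the carbonyl carbon should be the electrophilic end and that the oxygen should be the nucleophilic end. The forecaster reasoned that carbon-carbon bonding should therefore run ahead of carbon-oxygen bonding. It expected C6 to tolerate developing positive character through its methyl group. So it expected C4-C7 to be the shorter forming bond and C6-O8 to be distinctly longer. The forecaster pictured both bonds partly formed and the diene partly flattened. It concluded that the transition state would be central.

That is the whole forecast. I turn to the calculation now, one quantity at a time.

How high is the climb? I fix the terms before any energy: energies are given in free energy (low modes after Grimme, 1 M) at ωB97M-V/def2-TZVP//B3LYP-D3(BJ)/def2-SVP in the gas phase and a barrier is counted from the separated molecules, unless something else is named. I start with the bare electronic picture, where the calculation has a barrier of 16.9 kcal/mol above the separated molecules, in electronic energy at B3LYP-D3(BJ)/def2-SVP in the gas phase. In free energy, the quantity I care about, the step costs a barrier of 38.5 kcal/mol above the separated molecules, in free energy (low modes after Grimme, 1 M) at ωB97M-V/def2-TZVP//B3LYP-D3(BJ)/def2-SVP in the gas phase.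

The blind forecast of 32.0 kcal/mol for the barrier in free energy (low modes after Grimme, 1 M) above the separated molecules at ωB97M-V/def2-TZVP//B3LYP-D3(BJ)/def2-SVP in the gas phase turned out 6.5 kcal/mol too low.

Where does the path end? The two sides differ by a reaction energy that comes to -9.8 kcal/mol between the separate, relaxed molecules of the two sides, in free energy (low modes after Grimme, 1 M) at ωB97M-V/def2-TZVP//B3LYP-D3(BJ)/def2-SVP in the gas phase.

What makes up the electronic climb? I take the partners one by one. The electronic distortion energy of partner A at B3LYP-D3(BJ)/def2-SVP in the gas phase, 26.1 kcal/mol, is larger than that of partner B, 13.8 kcal/mol. Against that distortion stands an electronic interaction energy of -22.9 kcal/mol between the two distorted partners at the transition state at B3LYP-D3(BJ)/def2-SVP in the gas phase.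

Now the frontier orbitals of the separate partners. The gap from the HOMO of partner B to the LUMO of partner A at B3LYP-D3(BJ)/def2-SVP, 5.8 eV, is larger than the gap from the HOMO of partner A to the LUMO of partner B at B3LYP-D3(BJ)/def2-SVP, 5.1 eV.

On to the shape of the route. The path runs in one stage. The saddle point belongs to the exo path. I take the two new bonds one at a time. The optimised structure has C4-C7 measuring 2.07 Å at the transition state.

The forecast of 2.05 Å for C4-C7 turned out 0.02 Å too short, which counts as a hit.

Now the carbon-oxygen bond. In the calculation I find C6-O8 measuring 2.03 Å.

The forecast of 2.35 Å for C6-O8 turned out 0.32 Å too long.

For scale, I set beside these C4-C7 measuring 1.54 Å at the product end of the path and C6-O8 measuring 1.42 Å.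

Lengths are one measure, and I want a second. The charges are IAO charges and the bond orders are of Wiberg's kind, in the IAO basis, at B3LYP-D3(BJ)/def2-SVP. The saddle point has a C4-C7 bond order of 0.45 at the transition state and a C6-O8 bond order of 0.33. Along the diene backbone I find a C2-C3 bond order of 1.44, a C4-C2 bond order of 1.38 and a C3-C6 bond order of 1.42. The carbonyl group has a C7-O8 bond order of 1.43.

How far have the new bonds come? C4-C7 has covered 46% of the way to its product bond order, and C6-O8 has covered 35% of the way to its product bond order. On average the two forming bonds stand at 40% of their change in bond order. The two bonds are related by a synchronicity of 0.86 at the transition state.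

As to the place of the saddle point along the path, the blind forecast that the transition state would be central holds: the transition state is central.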